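How far along its path does the saddle point of the step `C[N:9]([SiH3:8])[C:4](OC1CC1)=[O:2]>>C/[N:9]=[C:4](\OC1CC1)[O:2][SiH3:8]` lie, and where does that stand among the steps of its class?

The bond to be made is Si8-O2, and the bond to be broken is Si8-N9. The step drawn here, read from left to right, is a 1,3-shift of a silyl group from nitrogen to oxygen.

The reactant, `C[N:9]([SiH3:8])[C:4](=[O:2])OC1CC1`, is a carbamate whose nitrogen carries a silyl group. N9 has three neighbours: the carbon of the methyl group, the silicon atom Si8, and the carbonyl carbon C4. C4 also has three neighbours: N9, the carbonyl oxygen O2, and the oxygen of the cyclopropyloxy group. O2 is a terminal atom in this structure, bonded to C4 alone. Si8 carries three hydrogen atoms, and they stay on it from one end of the step to the other.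

The product, `C/[N:9]=[C:4](/[O:2][SiH3:8])OC1CC1`, holds the same atoms in a new arrangement. Si8 now sits on O2, and N9 has lost it. N9 keeps its methyl group and has two neighbours, the methyl carbon and C4. O2 also has two neighbours, C4 and Si8. C4 still bears N9, O2 and the cyclopropyloxy oxygen, so the carbon skeleton stays intact. N9-C4 rises to a double bond, and C4-O2 drops to a single bond. The double bond at C4 thus stands toward O2 in the reactant and toward N9 in the product.

The silyl group moves between two atoms that are both bonded to C4. It leaves N9 and arrives at O2, and no bond between Si8 and C4 is drawn in either structure. Beside the reacting atoms stand two groups that take no part in the bond changes: the methyl group on N9 and the cyclopropyloxy group on C4.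

The cyclopropyl ring has three carbon atoms and is the same in both structures. It is joined to the rest of the molecule through its oxygen atom. Both structures are neutral and show no formal charge.

A bond's progress is the share made of its change in Wiberg bond order from end to end of the path; the energies, electronic, in the gas phase, at B3LYP-D3(BJ)/def2-SVP, count from the minimum at the reactant end of the path. This step's barrier is 19.6 kcal/mol and its reaction energy +12.5 kcal/mol. The saddle point has Si8-O2 at 1.93 Å (bond order 0.45) and Si8-N9 at 2.03 Å (bond order 0.45). 55%: so far, on the mean, the two forming and breaking bonds have come at the saddle point; over 46 steps of the class, computed alike, the median is 51%, and the middle eight tenths run from 48% to 55%: this step lies at the upper edge of that span. Cut in two at their median reaction energy, +9.2 kcal/mol, these steps part so: the less uphill half has its saddle points at a median of 49%, the other half at 53%: in this class the bonds have come less far at the saddle points of the less uphill steps; this step is of the more uphill half. Three classes computed alike, in the order of their median reaction energies, each with that median and with the median of how far the bonds have come at its saddle points: 46 steps of the kind a 1,3-dipolar cycloaddition of a nitrile ylide to an alkyne: -91.5 kcal/mol, 16%; 68 steps of the kind a [2+2] cycloaddition of two ketenes to a cyclobutane-1,3-dione: -27.8 kcal/mol, 39%; this step's own class, 46 steps: +9.2 kcal/mol, 51%.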